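What sits around the selenium? The starting molecule is `CC(C)[CH2:8][C:2]1([Se@:10](C)=[O:1])CC[CH2:7]1`, and it has a four-membered carbon ring. One ring carbon, C2, carries both the selenium atom Se10 and an open isobutyl chain. Se10 bears a methyl group and the oxygen O1. Among the carbons next to C2 stand C8, the methylene of the chain, and C7, a methylene of the ring. Each of these carries two hydrogens.

Which bonds does each path change? Path 1 is drawn as `CC(C)[CH2:8][C:2]1([Se@:10](C)=[O:1])CCC1>>CC(C)[CH:8]=[C:2]1CCC1.C[Se:10][OH:1]`. Here O1 takes H8 from C8: H8-O1 forms, H8-C8 breaks and C2-Se10 breaks. Se10-O1 drops to a single bond, and C8-C2 rises to a double bond. The alkene `CC(C)C=C1CCC1` has it outside the ring.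

Path 2 is drawn as `CC(C)C[C:2]1([Se@:10](C)=[O:1])CC[CH2:7]1>>CC(C)C[C:2]1=[CH:7]CC1.C[Se:10][OH:1]`. Here O1 takes H7 from C7: H7-O1 forms, H7-C7 breaks and C2-Se10 breaks again. Se10-O1 drops to a single bond, and C7-C2 rises to a double bond. The alkene `CC(C)CC1=CCC1` has it inside the ring. Both paths end with `C[Se]O` beside the alkene.

What would the structures lead one to expect? The forecaster reasoned that substitution would not separate the two paths. It reasoned that a four-membered ring would already hold its angles pinched. It argued that a double bond inside the ring would compress those angles further. The forecaster thought that this penalty would be partly felt at the transition state. A double bond outside the ring should leave the ring nearly unchanged. The forecaster pictured the hydrogens of C8 reaching O1 easily by rotation. It pictured the ring having to pucker for the same approach at C7. The forecaster expected that path 1 would have the clearly lower barrier, and it expected a gap reflecting those pinched angles.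

How high are the two barriers? Here the level is ωB97M-V/def2-TZVP//B3LYP-D3(BJ)/def2-SVP in the gas phase, energies are told in electronic energy and a barrier is measured from the reactant at its lowest located minimum, save where something else is named. The blind forecast that path 1 would have the lower barrier holds: the barrier in electronic energy above the reactant at its lowest located minimum at ωB97M-V/def2-TZVP//B3LYP-D3(BJ)/def2-SVP in the gas phase on path 2, 29.5 kcal/mol, is higher than that on path 1, 28.0 kcal/mol. The size of the gap comes next. The blind forecast of 4.0 kcal/mol for the gap by which path 1 would lie below the other, both barriers taken in electronic energy above the reactant at its lowest located minimum at ωB97M-V/def2-TZVP//B3LYP-D3(BJ)/def2-SVP in the gas phase, came out 2.5 kcal/mol too large.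

What do the two transition states look like? The bond orders are of Wiberg's kind, in the IAO basis, at B3LYP-D3(BJ)/def2-SVP. Path 1 shows H8-O1 at 1.35 Å and H8-C8 at 1.27 Å and C2-Se10 at 2.58 Å at the transition state of path 1. In this structure, H8-O1 stands at 43% of its change in bond order, and H8-C8 stands at 44% of its change in bond order. At the transition state of path 1, H8-C8 and H8-O1 are about equally far along.

Path 2 shows H7-O1 at 1.31 Å and H7-C7 at 1.30 Å and C2-Se10 at 2.60 Å at the transition state of path 2. In this structure, H7-O1 stands at 44% of its change in bond order, and H7-C7 stands at 46% of its change in bond order. H7-C7 and H7-O1 are about equally far along at the transition state of path 2.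

Where do these structures stand along their paths, and what do they share? The transition state is central in both paths. The two paths are about the same in the C2-Se10 distance and the share of its change in bond order that C2-Se10 has made, all at the transition state.

What is the verdict on the fork? Set side by side, the barrier in electronic energy above the reactant at its lowest located minimum at ωB97M-V/def2-TZVP//B3LYP-D3(BJ)/def2-SVP in the gas phase of path 1 lies 1.5 kcal/mol below that of path 2. Path 1 is favoured over path 2, of the paths computed.

What about the two sets of products? The reaction energy in electronic energy between the separate, relaxed molecules of the two sides at ωB97M-V/def2-TZVP//B3LYP-D3(BJ)/def2-SVP in the gas phase on path 1, 4.2 kcal/mol, is lower than that on path 2, 5.6 kcal/mol.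

One comparison remains for the barriers. The barrier in electronic energy above the reactant at its lowest located minimum at B3LYP-D3(BJ)/def2-SVP in the gas phase on path 2, 20.0 kcal/mol, and that on path 1, 19.8 kcal/mol, are about the same.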